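What changes at the reacting atoms of this step, and what barrier does the calculation give it? The drawing sets a pyridine with a phenyl group on the carbon next to its nitrogen beside peracetic acid: `c1ccc(-c2cccc[n:1]2)cc1.C[C:4](=[O:9])[O:8][OH:5]>>c1ccc(-c2cccc[n+:1]2[O-:5])cc1.C[C:4]([OH:9])=[O:8]`. As drawn, from left to right, this step is an oxidation of a pyridine at nitrogen to its N-oxide by a peracid.

N1 is the ring nitrogen of the pyridine, and it has two ring carbons as neighbours: one bears a hydrogen, the other bears the phenyl group. N1 itself carries no hydrogen and no formal charge. In the peracid, C4 bears a methyl group, is doubly bonded to O9 and is singly bonded to O8. O8 is joined to O5, and O5 bears H5, which places O5 at the end of the peroxy chain. Two bonds form and two break. O5 is the atom that N1 receives: N1-O5 forms and O5-O8 breaks. H5 passes from O5 to the carbonyl oxygen of the peracid: O5-H5 breaks and H5-O9 forms. In the same step C4-O9 drops to a single bond and O8-C4 rises to a double bond. New in the products are the N-oxide, where N1 bears O5 with a formal positive charge on N1 and a formal negative charge on O5, and acetic acid, where O9 bears the former H5 and O8 is the carbonyl oxygen.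

On geometries from B3LYP-D3(BJ)/def2-SVP throughout: electronic energies in the gas phase, with barriers from the separated molecules. This step's barrier reads 11.5 kcal/mol at B3LYP-D3(BJ)/def2-SVP and 13.5 kcal/mol at B3LYP-D3(BJ)/def2-TZVP, a move by +2.0 kcal/mol. Eight of ten of the 58 steps of its class computed alike show a move between +1.1 kcal/mol and +3.0 kcal/mol, with a median of +1.5 kcal/mol: this step lies inside that span. Take the barrier at B3LYP-D3(BJ)/def2-SVP of a next step computed alike and add the median of its class; the barrier at B3LYP-D3(BJ)/def2-TZVP should lie within 1.5 kcal/mol of that: the sum lay that near in eight of ten or more of the steps counted. With nothing added this step's barriers at B3LYP-D3(BJ)/def2-SVP and at B3LYP-D3(BJ)/def2-TZVP lie 2.0 kcal/mol apart; with the median added the sum reads 13.0 kcal/mol and misses by 0.5 kcal/mol: within the allowance. This step is one of the 58 steps counted.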